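`O=[C:2]1[CH2:1][C@:4](c2ccccc2Cl)(C(F)(F)F)[O:5]1`

The reactant has a four-membered ring built from C1, C2, C4 and O5. C2 is a carbonyl carbon, bonded to the ring oxygen O5 and to the methylene carbon C1. C4 closes the ring between C1 and O5 and carries two further groups: the trifluoromethyl group and a phenyl ring with chlorine at an ortho position. The reaction as drawn is `O=[C:2]1[CH2:1][C@:4](c2ccccc2Cl)(C(F)(F)F)[O:5]1>>O=[C:2]=[O:5].FC(F)(F)[C:4](c1ccccc1Cl)=[CH2:1]`. Comparing the two sides, C1-C2 and C4-O5 break, C1-C4 rises to a double bond, and O5-C2 rises to a double bond. C2 and O5 leave with the carbonyl oxygen as carbon dioxide, while C4 and its methylene partner C1 remain as the alkene, with both groups still on C4. The step drawn here, read from left to right, is a loss of carbon dioxide from a beta-lactone ([2+2] cycloreversion to an alkene).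

The saddle point and the minima on both sides were optimised at B3LYP-D3(BJ)/def2-SVP. The other levels, B3LYP/def2-SVP, M06-2X/6-31G(d) and ωB97M-V/def2-TZVP, are single points on those geometries. How far does each of them differ from the geometry's own level? How high is the saddle point at each? Barriers are counted from the reactant at its lowest located minimum; unless something else is named they are given in electronic energy, in the gas phase, at B3LYP-D3(BJ)/def2-SVP.

With the basis set kept and the dispersion term left out, set against B3LYP-D3(BJ)/def2-SVP, B3LYP/def2-SVP//B3LYP-D3(BJ)/def2-SVP raises the barrier, counted from the reactant at its lowest located minimum, by 1.2 kcal/mol, both in electronic energy in the gas phase. With a different functional and a different basis set, set against B3LYP-D3(BJ)/def2-SVP, M06-2X/6-31G(d)//B3LYP-D3(BJ)/def2-SVP raises the barrier, counted from the reactant at its lowest located minimum, by 10.2 kcal/mol, both in electronic energy in the gas phase. For the third single point, again with its own functional and basis set, set against B3LYP-D3(BJ)/def2-SVP, ωB97M-V/def2-TZVP//B3LYP-D3(BJ)/def2-SVP raises the barrier, counted from the reactant at its lowest located minimum, by 8.1 kcal/mol, both in electronic energy in the gas phase.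

Now the barriers themselves, beginning with the geometry's own level and keeping the same order. Keeping the structures of the saddle point and of the minima on both sides as B3LYP-D3(BJ)/def2-SVP gave them, the barrier in electronic energy above the reactant at its lowest located minimum in the gas phase is 41.3 kcal/mol at B3LYP-D3(BJ)/def2-SVP, 42.5 kcal/mol at B3LYP/def2-SVP, 51.5 kcal/mol at M06-2X/6-31G(d) and 49.4 kcal/mol at ωB97M-V/def2-TZVP.

What separates the two sides of the step, with carbon dioxide and the alkene taken as separate molecules? The geometry's own level assigns the step a reaction energy of -8.8 kcal/mol in electronic energy between the separate, relaxed molecules of the two sides at B3LYP-D3(BJ)/def2-SVP in the gas phase. The first single point gives a reaction energy of -13.4 kcal/mol in electronic energy between the separate, relaxed molecules of the two sides at B3LYP/def2-SVP//B3LYP-D3(BJ)/def2-SVP in the gas phase. The second gives a reaction energy of -3.2 kcal/mol in electronic energy between the separate, relaxed molecules of the two sides at M06-2X/6-31G(d)//B3LYP-D3(BJ)/def2-SVP in the gas phase. The third gives a reaction energy of -8.5 kcal/mol in electronic energy between the separate, relaxed molecules of the two sides at ωB97M-V/def2-TZVP//B3LYP-D3(BJ)/def2-SVP in the gas phase.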